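Which bonds have to be made and broken in `COC(=O)[C:2]#[N+:7][N-:9]C.COC(=O)[C:4]#[N:3]>>COC(=O)[c:2]1[n:7][n:9](C)[c:4](C(=O)OC)[n:3]1`, and how does the computed barrier of this step stand in its class?

As drawn, from left to right, this step is a 1,3-dipolar cycloaddition of a nitrile imine to a cyano group.

Two bonds form, C2-N3 and N9-C4, and the drawing marks none as broken. The nitrile imine is a chain of three atoms. Its carbon end, C2, carries a methyl ester group and is triply bonded to N7, which bears the formal positive charge. Its nitrogen end, N9, bears the formal negative charge and a methyl group, and is singly bonded to N7. The partner holds a cyano group, in which C4 is triply bonded to N3, and a methyl ester group stands directly on C4. The new bonds join the carbon end of the chain to the cyano nitrogen and the nitrogen end of the chain to the cyano carbon. The product is a neutral five-membered ring that runs C2, N7, N9, C4, N3 and back to C2, with three nitrogens and two carbons. The bonds C2-N7 and N3-C4, each triple in its reactant, are ring bonds in the product, and the formal charges of the chain are gone.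

Every barrier here is an electronic energy at B3LYP-D3(BJ)/def2-SVP; the geometries are those optimised in the gas phase, and a solvent model enters by single-point energies on them; a barrier is counted from the separated molecules. For this step a barrier of 2.0 kcal/mol in the gas phase stands beside one of 3.9 kcal/mol in a conductor-like polarizable continuum model of acetonitrile, a shift of +1.9 kcal/mol with the change of medium. Looking at all 48 counted steps of this class, the same change of medium shifts the barrier by +3.7 kcal/mol in the median, and by +2.2 kcal/mol to +4.7 kcal/mol in eight of ten; this step, itself counted, lies below that span. For a further step that belongs to this class, the estimate of the barrier in the conductor-like model of acetonitrile is the value in the gas phase plus 3.7 kcal/mol; the margin that goes with the estimate is 1.5 kcal/mol (so far does the span reach from its median); the margin speaks of the shift alone and leaves open whether the continuum model is right. Taking this step as the case, 2.0 kcal/mol plus 3.7 kcal/mol is 5.7 kcal/mol; in the conductor-like model of acetonitrile the calculation finds 3.9 kcal/mol, a distance of 1.8 kcal/mol, outside the margin; with nothing added the gap would be 1.9 kcal/mol.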